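A: The forecaster saw the structures, the bonds that change, the level and the medium. It saw no energy, no distance and no other number of the calculation. This is the step it had in front of it: `C[C@H]1[C@H]([N+](=O)[O-])[C@@H:5]2[C:6](=O)[O:8][C@H:9]1[CH:2]=[CH:7]2>>O=[C:6]=[O:8].C[C@H]1[C@H]([N+](=O)[O-])[CH:5]=[CH:7][CH:2]=[CH:9]1`.

B: What kind of step is that?

A: As drawn, from left to right, this step is a retro-Diels-Alder loss of carbon dioxide from the bicyclic adduct of a 2-pyrone and an alkene.

B: Which bonds does the drawing commit to?

A: C5-C6 breaks and C9-O8 breaks, so the bridge of C6 and O8 leaves the ring. O8-C6 rises to a double bond in the departing fragment. C7-C2 drops to a single bond, while C5-C7 and C2-C9 each rise to a double bond. The nitro group stands on the ring carbon joined to C5, and the methyl group stands on the ring carbon joined to C9.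

B: What did the forecaster make of those two groups?

A: The forecaster reasoned that the nitro group would help the C5-C6 cleavage. It thought the methyl group mildly donating. The forecaster judged C9-O8 the more polar and weaker of the two bonds. It expected C9-O8 to be stretched more than C5-C6 at the saddle point.

B: And the height of the barrier, and the look of the saddle point?

A: The forecaster pictured two sigma bonds breaking in one step. It pictured the double bond between C2 and C7 spreading over C5, C7, C2 and C9. The forecaster expected the nitro group to lower the barrier a little. It judged the transition state central, with the carbon-oxygen bond the more advanced one.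

B: Take the carbon-carbon bond first. Where does the calculation put it?

A: The path opens with a C5-C6 distance of 1.53 Å at the reactant end of the path and reaches a C5-C6 distance of 1.81 Å at the transition state. The forecast of 2.15 Å for C5-C6 was 0.34 Å too long.

B: Now the carbon-oxygen bond.

A: The computed path runs from a C9-O8 distance of 1.45 Å at the reactant end of the path to a C9-O8 distance of 2.16 Å at the transition state. For this bond, the forecast of 2.25 Å for C9-O8 was 0.09 Å too long, which counts as a hit.

B: With those distances in hand, what does the bonding look like at the top of the path?

A: By bond order is meant the Wiberg bond order in the IAO basis, by charge the IAO charge, at B3LYP-D3(BJ)/def2-SVP. The two breaking bonds carry a C5-C6 bond order of 0.57 at the transition state and a C9-O8 bond order of 0.28. C5-C6 stands at 38% of its change in bond order, and C9-O8 stands at 69% of its change in bond order. On average the two breaking bonds stand at 54% of their change in bond order. The blind forecast that the transition state would be central holds: the saddle point is central.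

B: What happens around the ring and on the bridge?

A: Around the ring the calculation finds a C5-C7 bond order of 1.26 at the transition state, a C2-C9 bond order of 1.42 and a C7-C2 bond order of 1.46. On the bridge stands an O8-C6 bond order of 1.51, and O8 goes from a charge of -0.33 e on O8 at the reactant end of the path to a charge of -0.43 e on O8 at the transition state. Along the path the bonds change in one stage, and along the path C9-O8 changes before C5-C6.

B: And the energies?

A: Unless something else is named, an energy here is an electronic energy at PBE0-D3(BJ)/def2-TZVP on geometries from B3LYP-D3(BJ)/def2-SVP in the gas phase and a barrier is counted from the minimum at the reactant end of the path. The step closes with a reaction energy that comes to -5.9 kcal/mol between the minima at the two ends of the path, in electronic energy at PBE0-D3(BJ)/def2-TZVP//B3LYP-D3(BJ)/def2-SVP in the gas phase in the calculation.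

B: How high is the climb on the way there?

A: The barrier in electronic energy above the minimum at the reactant end of the path in the gas phase, always with the saddle point and the minima on both sides as optimised at B3LYP-D3(BJ)/def2-SVP, comes to 32.3 kcal/mol at B3LYP-D3(BJ)/def2-SVP, 39.7 kcal/mol at M06-2X/def2-TZVP, 37.6 kcal/mol at PBE0-D3(BJ)/def2-SVP, 39.5 kcal/mol at ωB97X-D/def2-SVP and 36.0 kcal/mol at PBE0-D3(BJ)/def2-TZVP. The blind forecast of 29.0 kcal/mol for the barrier in electronic energy above the minimum at the reactant end of the path at PBE0-D3(BJ)/def2-TZVP//B3LYP-D3(BJ)/def2-SVP in the gas phase was 7.0 kcal/mol too low.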